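`CC(=O)[C:4]1=[N:1][C@@H:5](C)[CH2:8]1>>CC(=O)[C:4](/[N:1]=[CH:5]/C)=[CH2:8]`

`C[C@@H:5]1[CH2:8][C:4](CC#N)=[N:1]1>>C/[CH:5]=[N:1]/[C:4](CC#N)=[CH2:8]`

The two reactions shown share their class: either one, taken from left to right as drawn, is a four-electron ring opening of a 1-azetine.

The acetyl member and the cyanomethyl member start from the same ring: four atoms, C4, N1, C5 and C8, with a double bond between C4 and N1 and a methyl group on C5. On the right-hand side of each reaction that ring is open, and the product is a chain running C8, C4, N1, C5. C8-C5 breaks. C8-C4 rises to a double bond, which gives a methylene end at C8. N1-C5 rises to a double bond, and C4-N1 drops to a single bond. The one group that is changed sits on C4, an atom whose bonds change, on both sides of the reaction: an acetyl group in the acetyl member, a cyanomethyl group in the cyanomethyl member. In the acetyl member the carbonyl carbon of the group is bonded directly to C4; in the cyanomethyl member a methylene carbon links C4 to the cyano group.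

The reaction energies compared are electronic ones, from the single level B3LYP-D3(BJ)/def2-SVP; one definition serves both members: right-hand side less left-hand side, taken between the reactant and the product, each at its lowest located minimum; lower means further towards the negative; at 1.0 kcal/mol or less apart, two reaction energies are too close to call; structures are not part of the comparison: reactants and products are the gas-phase ones in both media.

In the gas phase the acetyl member shows a reaction energy of -8.4 kcal/mol, the cyanomethyl member one of -7.5 kcal/mol: too close to call, the difference being 0.9 kcal/mol.

In a conductor-like polarizable continuum model of acetonitrile, -8.5 kcal/mol is computed as the reaction energy of the acetyl member, -6.6 kcal/mol as that of the cyanomethyl member; the two differ by 1.9 kcal/mol, with the acetyl member the lower.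

Run the cyanomethyl member's reaction forwards and the acetyl member's backwards, on paper: the energy of that exchange is the cyanomethyl member's reaction energy less the acetyl member's.

On going from the gas phase to the conductor-like model of acetonitrile the reaction energy of the acetyl member shifts by -0.1 kcal/mol, the one of the cyanomethyl member by +0.9 kcal/mol; the difference between the two changes by 1.0 kcal/mol, from +0.9 kcal/mol to +1.9 kcal/mol.

In this class, where 313 pairs of 264 reactions are counted, one reaction energy shifts by 0.9 kcal/mol and a pair's difference by 0.4 kcal/mol (median sizes); in eight pairs out of ten the difference changes by 0.8 kcal/mol at most; of 232 pairs with a lower member in the gas phase, that member is still the lower in the conductor-like model of acetonitrile in 218, the other one in none, and the call is too close in 14; the pairs counted for the class include this pair.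

If a further pair from the class is to be judged, take the difference as it stands in the gas phase and use that value in the conductor-like model of acetonitrile: eight pairs out of ten stay within 0.8 kcal/mol; the lower member stays the lower in 218 of 232 pairs that can be ranked; for a single reaction energy the median shift is 0.9 kcal/mol: at least twice a difference's 0.4 kcal/mol; whether the continuum model is right in itself, these counts do not say.

In this pair the difference changes by 1.0 kcal/mol, outside the rule's 0.8 kcal/mol; in the gas phase no lower member can be named, while in the conductor-like model of acetonitrile the acetyl member lies lower.

How often such an estimate holds was counted on some computed cases of the class; for further cases it may hold less often.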